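From `C=[CH:1][C@@H:7](C)[C@@H:4](C)[NH2:5]>>C/[CH:7]=[CH:4]\C.C=[CH:1][NH2:5]`, N5-C1 has to form, C7-C1 has to break and C4-N5 has to break. A carbon-nitrogen bond forms, a carbon-carbon bond breaks, a carbon-nitrogen bond breaks and a carbon-carbon single bond becomes a double bond: this step and the other members of its class, steps that start from one molecule, taken from two public data sets and computed anew, share this pattern of bonds. For the class it counts which bonds change and which of them share an atom, nothing else in the molecule; no member has more than 10 non-hydrogen atoms.

The starting material `C=[CH:1][C@@H:7](C)[C@@H:4](C)[NH2:5]` is one open-chain primary amine with a terminal vinyl group. C1 is the inner carbon of that vinyl group: it bears one hydrogen and a double bond to a methylene end. C7 bears C1, a methyl group and one hydrogen, and it is a stereocentre as drawn. C4 bears C7, a methyl group, one hydrogen and the amino nitrogen N5, and it is also a stereocentre as drawn. N5 carries two hydrogens. In the one step N5-C1 forms, C7-C1 breaks, C4-N5 breaks and C4-C7 rises to a double bond. At the saddle point the reacting atoms C1, C7, C4 and N5 form a ring of four atoms. Two molecules come out of the step. One is the alkene `C/[CH:7]=[CH:4]\C`, in which C7 and C4 share the new double bond, each bearing one methyl group and one hydrogen, with the two methyl groups drawn cis. The other is `C=[CH:1][NH2:5]`, in which the amino group now stands on the vinyl carbon C1.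

Geometries from B3LYP-D3(BJ)/def2-SVP; on them electronic energies in the gas phase, barriers from the minimum at the reactant end of the path. This step's barrier is 76.0 kcal/mol at B3LYP-D3(BJ)/def2-SVP and 82.7 kcal/mol at ωB97M-V/def2-TZVP: it moves by +6.7 kcal/mol. In its class, 419 steps computed alike, the same change comes to +3.8 kcal/mol in the median and to between +0.7 kcal/mol and +7.7 kcal/mol in eight of ten: this step lies inside that span. The class's median move, +3.8 kcal/mol, is smaller than the allowance, so it is the allowance that counts; for a next step of this class computed alike, add the class's median to its barrier at B3LYP-D3(BJ)/def2-SVP and allow 3.9 kcal/mol either way for the barrier at ωB97M-V/def2-TZVP: the sum lay that near in eight of ten or more of the steps counted. With nothing added this step's barriers at B3LYP-D3(BJ)/def2-SVP and at ωB97M-V/def2-TZVP lie 6.7 kcal/mol apart; the sum with the median, 79.8 kcal/mol, is 2.9 kcal/mol off, within the allowance. This step belongs to the 419 steps counted.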